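The drawn reaction is `c1(c(c2cc(c(cc2n(c1)[CH2:8]C)N1CC(C)(C1)N)F)=O)C(O)=O.[O:1][N:2]1C(c2c(cccc2)C1=O)=O>>C1N(CC1(N)C)c1c(cc2c(c(C(O)=O)cn([CH:8]C)c2c1)=O)F.C1([N:2]([OH:1])C(=O)c2ccccc21)=O`. In kind, the step is a hydrogen atom transfer to the phthalimide N-oxyl radical. C8 is the methylene carbon of the ethyl group on the ring nitrogen of the substrate, and it bears H8. In the phthalimide oxyl, O1 is the oxygen on N2, and N2 stands between two carbonyl groups. The substrate also carries a carboxylic acid group, a ring carbonyl, a fluorine and a four-membered nitrogen ring with a methyl and an amino group. The bond C8-H8 breaks and the bond H8-O1 forms. In the products C8 is a radical centre and O1 carries the former H8.

The forecaster was given the drawings, the changing bonds, the method and the questions, but no number. The forecaster reasoned that the lone pair of the neighbouring ring nitrogen should stabilise the radical developing at C8. It reasoned that this help should be partial because the same lone pair would be shared with the ring carbonyl. The forecaster expected a carbon-hydrogen bond of a strength between an ordinary alkyl one and that in a simple amine. The forecaster thought the electron-poor oxyl would favour a hydridic hydrogen next to nitrogen. Polar charge transfer toward the oxygen should lower the barrier somewhat. The forecaster concluded on one value for the barrier. For the transition state it pictured H8 roughly central between C8 and O1. The C8-H8 distance should exceed the H8-O1 distance because a carbon-hydrogen bond would be naturally longer than an oxygen-hydrogen bond. H8 should also sit somewhat closer to oxygen.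

The energies and coordinates were computed with the neural network potential OrbMol v2. The potential aims to copy ωB97M-V/def2-TZVPD. Electronic energies were corrected by a small network taught on like steps at the potential's target DFT level. Gas-phase electronic energy is meant, counted from the complex of both partners.

The substrate has C8-H8 of length 1.09 Å at the path's reactant end, and the phthalimide oxyl has N2-O1 at 1.25 Å at the path's reactant end. The saddle point shows C8-H8 of length 1.36 Å. The guess of 1.31 Å for C8-H8 is 0.05 Å shorter than the calculated value. On the oxygen side of the transferring hydrogen stands an H8-O1 distance of 1.20 Å at the transition state. The guess of 1.22 Å for H8-O1 is 0.02 Å longer than the calculated value. The same structure has N2-O1 measuring 1.33 Å in the transition structure. The hydroxy group of the product has an H8-O1 length of 0.97 Å at the product end of the path, and beside it stands an N2-O1 distance of 1.37 Å at the product end of the path.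

Now the energies. This step carries an 18.8 kcal/mol reaction energy, from one end of the path to the other, the products staying together as one complex. The climb comes out as a 29.4 kcal/mol barrier. The blind guess of 13.0 kcal/mol for the barrier lies 16.4 kcal/mol under the calculated value. Just one starting arrangement and conformer of the partners was followed. Zero-point energy is left out of the electronic energies, and a hydrogen moves in this step.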